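`COC(=O)C[C:3]#[N+:2][S-:6].c1cncc([C:1]#[CH:8])c1>>COC(=O)C[c:3]1[n:2][s:6][c:1](-c2cccnc2)[cH:8]1`

`COC(=O)C[C:3]#[N+:2][S-:6].c1coc([C:1]#[CH:8])n1>>COC(=O)C[c:3]1[n:2][s:6][c:1](-c2ncco2)[cH:8]1`

One class holds both reactions shown: taken from left to right as drawn, either one is a 1,3-dipolar cycloaddition of a nitrile sulfide to an alkyne.

Shared by both members: the left-hand side starts from the nitrile sulfide, where a methyl ester group is joined through a methylene carbon to C3, C3 is triple-bonded to N2, and N2 carries S6. Formal charges there: plus on N2, minus on S6. Its partner on the left is a terminal alkyne, with C1 triple-bonded to C8 and a hydrogen on C8.

The right-hand side is one neutral molecule, an isothiazole whose ring runs C3, N2, S6, C1, C8 and back to C3. Two bonds form, C3-C8 and S6-C1, in both members. No pair of atoms bonded on the left comes apart on the right. C3-N2 and C8-C1 are drawn triple on the left and as ring bonds on the right.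

The one changed group is the one on C1. The 3-pyridyl member has a six-membered ring with one nitrogen, attached through a ring carbon separated from that nitrogen by one further carbon. The oxazol-2-yl member has a five-membered ring holding an oxygen and a nitrogen, attached through the carbon between those two. On the left the group sits directly on the alkyne carbon C1. On the right it sits directly on the ring carbon C1, which carries the new bond to S6. Either way, it stands on an atom whose bonds change.

The structures of reactants and products were optimised once, at B3LYP-D3(BJ)/def2-SVP, and both levels use them; right-hand side less left-hand side, taken between the separate, relaxed molecules of the two sides: that is either member's reaction energy; the four reaction energies are electronic energies, computed for the gas phase; a difference of 1.0 kcal/mol or less is too close to call; above that, the lower reaction energy is the more negative or less positive one.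

The 3-pyridyl member's reaction energy at B3LYP-D3(BJ)/def2-SVP amounts to -84.2 kcal/mol, the oxazol-2-yl member's to -88.2 kcal/mol; the oxazol-2-yl member's reaction energy is the lower of the two, by 4.0 kcal/mol.

The 3-pyridyl member has a reaction energy of -81.2 kcal/mol at B3LYP-D3(BJ)/def2-TZVP, the oxazol-2-yl member one of -85.2 kcal/mol; the difference comes to 4.0 kcal/mol, and the lower value belongs to the oxazol-2-yl member.

Run the oxazol-2-yl member's reaction forwards and the 3-pyridyl member's backwards, on paper: the energy of that exchange is the oxazol-2-yl member's reaction energy less the 3-pyridyl member's.

The step from B3LYP-D3(BJ)/def2-SVP to B3LYP-D3(BJ)/def2-TZVP changes the reaction energy of the 3-pyridyl member by +3.0 kcal/mol and that of the oxazol-2-yl member by +3.0 kcal/mol; the difference is -4.0 kcal/mol both times: unchanged to the tenth.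

From 281 reactions of this class 363 pairs were formed and counted: the median sizes are 2.7 kcal/mol for the shift of a reaction energy and 0.3 kcal/mol for the change of a difference; in eight pairs out of ten the change stays at 0.7 kcal/mol or less; a lower member is named at B3LYP-D3(BJ)/def2-SVP in 186 pairs; at B3LYP-D3(BJ)/def2-TZVP that member stays lower in 179, gives way in none, and the call is too close in 7; this pair is part of that count.

Given a further pair from this class, estimate the difference at B3LYP-D3(BJ)/def2-TZVP by the one at B3LYP-D3(BJ)/def2-SVP; eight times out of ten the two lie within 0.7 kcal/mol; in 179 of the 186 ranked pairs the lower member stays the same; one reaction energy alone shifts by 2.7 kcal/mol in the median, at least double the 0.3 kcal/mol of a difference; the accuracy of either level is not what these counts test.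

The rule holds exactly here: the difference is the same to the tenth at both settings; at B3LYP-D3(BJ)/def2-SVP as at B3LYP-D3(BJ)/def2-TZVP, the lower reaction energy belongs to the oxazol-2-yl member.

How often such an estimate holds was counted on some computed cases of the class; for further cases it may hold less often.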